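The structure is `Clc1ccc(c(c1)Cl)[C@@H](C)n1c2nc(N3C[CH:4]([C@@H:2]4[CH2:1][N:6]([CH2:7]C(=O)O)[CH2:5][CH2:3][CH2:8]4)C3)cnc2c(C#N)n1`. Begin at the methyl group on the stereocentre that also carries the dichlorophenyl ring. That same carbon is attached to a nitrogen of a pyrazole ring, which is fused to a pyrazine ring and bears a nitrile on one of its carbons. The pyrazine in turn holds the nitrogen of an azetidine, and C4 is the azetidine carbon opposite that nitrogen. C4 is bonded to C2, a stereocentre of a piperidine, and here the walk reaches the moving part. No bond forms or breaks: this is a piperidine ring passing out of its chair. Its atoms run C2-C1-N6-C5-C3-C8, and C8 is bonded back to C2. The ring carries substituents at C2 and N6 alone: C4 brings the azetidine and the whole aromatic system, while C7 is a methylene group bearing a carboxylic acid. All the other ring atoms hold only hydrogens. Both energies and geometries were obtained with OrbMol v2, a neural network potential. Where do C4 and C7 sit in the starting form, and is that chair the favourable one of the pair? What shape does the ring reach at the end of the path? Does the geometry at N6 change along the way? How far does the ring pucker at the top of the path? The chair is the one in which C4 on C2 is axial and C7 on N6 is equatorial. Whether this chair is the lower of the two was not computed. A chair stands at the start and a twist-boat at the end. The sum of the three bond angles at N6 is about 335° in the chair, 332° at the transition state and about 335° in the twist-boat. At the transition state the ring's puckering amplitude comes to 0.59 Å; it is 0.58 Å in the chair and 0.79 Å in the twist-boat. Gas-phase electronic energy is meant, measured from the starting form. The path crosses a saddle point 10.6 kcal/mol above the start. The path began from one starting conformer. The end lies 5.5 kcal/mol above the start. The potential imitates ωB97M-V with def2-TZVPD. From the twist-boat, the ring faces a barrier of 5.1 kcal/mol for the way back. This is the first leg of a ring inversion; the way on to the other chair was not computed.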